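I have the step `Cc1ccc([C:3](=[O:10])[CH:4]=[C:1]=[O:2])cc1.FC(F)(F)[CH:8]=[O:9]>>Cc1ccc([C:3]2=[CH:4][C:1](=[O:2])[O:9][C@@H:8](C(F)(F)F)[O:10]2)cc1` in front of me: how high is its barrier, and how much does that number depend on the level of theory?

Start with the bonds. Two new bonds have to be made, O10-C8 and C1-O9. Nothing on the drawing breaks outright, but the bonding around those atoms is rewritten. C8-O9 drops to a single bond, O10-C3 drops to a single bond and C4-C1 drops to a single bond, while C3-C4 rises to a double bond. C3 carries the methylphenyl ring, and C8 carries the trifluoromethyl group. The ring of the product has six members: O10, C8, O9, C1, C4 and C3. The step drawn here, read from left to right, is a [4+2] cycloaddition of an alpha-oxoketene with a carbonyl compound to a 1,3-dioxin-4-one.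

The saddle point of this step and the minima on both sides were optimised at B3LYP-D3(BJ)/def2-SVP in the gas phase. Every other level here is a single point on those geometries. Two questions are open. How high is the barrier at the level of the optimisation? And how far does that number differ at each of the other levels?

Unless something else is named, an energy here is an electronic energy at B3LYP-D3(BJ)/def2-SVP in the gas phase, and a barrier is counted from the complex of the two partners.

Take the shifts one level at a time, beginning with the first single point. Going from B3LYP-D3(BJ)/def2-SVP to B3LYP/6-31G(d)//B3LYP-D3(BJ)/def2-SVP, in electronic energy in the gas phase, moves the barrier, counted from the complex of the two partners, by 0.2 kcal/mol, which counts as about the same. The next level keeps that basis set and changes the functional. Going from B3LYP-D3(BJ)/def2-SVP to M06-2X/6-31G(d)//B3LYP-D3(BJ)/def2-SVP, in electronic energy in the gas phase, raises the barrier, counted from the complex of the two partners, by 3.7 kcal/mol. The third single point returns to the basis set of the optimisation. Going from B3LYP-D3(BJ)/def2-SVP to PBE0-D3(BJ)/def2-SVP//B3LYP-D3(BJ)/def2-SVP, in electronic energy in the gas phase, lowers the barrier, counted from the complex of the two partners, by 1.2 kcal/mol. The last single point has a basis set of its own. Going from B3LYP-D3(BJ)/def2-SVP to ωB97X-D/def2-TZVP//B3LYP-D3(BJ)/def2-SVP, in electronic energy in the gas phase, raises the barrier, counted from the complex of the two partners, by 3.2 kcal/mol.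

And the barriers themselves, level by level? With the saddle point and the minima on both sides kept as optimised at B3LYP-D3(BJ)/def2-SVP, the barrier in electronic energy above the complex of the two partners in the gas phase comes to 6.2 kcal/mol at B3LYP-D3(BJ)/def2-SVP, 6.5 kcal/mol at B3LYP/6-31G(d), 9.9 kcal/mol at M06-2X/6-31G(d), 5.1 kcal/mol at PBE0-D3(BJ)/def2-SVP and 9.5 kcal/mol at ωB97X-D/def2-TZVP.

Now the other end of the path, the reaction energies. Across the step, the calculation gives a -26.7 kcal/mol reaction energy in electronic energy between the minima at the two ends of the path at B3LYP-D3(BJ)/def2-SVP in the gas phase. The two single points that share a basis set give a -26.6 kcal/mol reaction energy in electronic energy between the minima at the two ends of the path at B3LYP/6-31G(d)//B3LYP-D3(BJ)/def2-SVP in the gas phase and a -33.0 kcal/mol reaction energy in electronic energy between the minima at the two ends of the path at M06-2X/6-31G(d)//B3LYP-D3(BJ)/def2-SVP in the gas phase. The remaining two single points give a -35.1 kcal/mol reaction energy in electronic energy between the minima at the two ends of the path at PBE0-D3(BJ)/def2-SVP//B3LYP-D3(BJ)/def2-SVP in the gas phase and a -26.7 kcal/mol reaction energy in electronic energy between the minima at the two ends of the path at ωB97X-D/def2-TZVP//B3LYP-D3(BJ)/def2-SVP in the gas phase.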